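`C[Si](C)(C)C[C:8](=O)[O:4]/[CH:7]=[CH:5]\[CH:1]=[N:9]\C>>C[Si](C)(C)C[C:8](=O)[N:9](C)/[CH:1]=[CH:5]\[CH:7]=[O:4]`

`COC[C:8](=O)[O:4]/[CH:7]=[CH:5]\[CH:1]=[N:9]\C>>COC[C:8](=O)[N:9](C)/[CH:1]=[CH:5]\[CH:7]=[O:4]`

Taken from left to right as drawn, each of the two reactions is a 1,5-shift of an acyl group from oxygen to nitrogen.

One thing separates the two structures: the group on C8, a (trimethylsilyl)methyl group in the (trimethylsilyl)methyl member and a methoxymethyl group in the methoxymethyl member. On the left-hand side each member is an ester: C8 is the carbonyl carbon of the acyl group, bonded through O4 to an open chain of C7, C5 and C1 that ends in an imine nitrogen, N9, carrying a methyl group. On the right-hand side each member is an amide: C8 is bonded to N9, and the chain ends at C7 in an aldehyde. The same bonds change in both reactions. The right-hand side has the new bond N9-C8, and O4-C8 is lost. Along the chain, C1-C5 and C7-O4 rise to double bonds, while N9-C1 and C5-C7 drop to single bonds. The changed group stands directly on C8, an atom whose bonds change, on both sides of each reaction. Its methylene carbon is the point of attachment, and the silicon of the one member and the ether oxygen of the other lie one atom further off.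

Both reaction energies are defined alike: the difference between the reactant and the product, each at its lowest located minimum, with the left-hand side subtracted; a difference of 1.0 kcal/mol or less is too close to call; above that, the lower reaction energy is the more negative or less positive one; reactants and products keep the structures optimised at B3LYP-D3(BJ)/def2-SVP, where their harmonic frequencies are computed as well; what is compared throughout is the reaction energy at B3LYP-D3(BJ)/def2-SVP in the gas phase; each free energy is that of ideal gases at 1 atm and 298.15 K.

In electronic energy the (trimethylsilyl)methyl member shows a reaction energy of -6.1 kcal/mol, the methoxymethyl member one of -9.2 kcal/mol; the two differ by 3.1 kcal/mol, with the methoxymethyl member the lower.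

Taken in free energy, the reaction energy is -4.3 kcal/mol in the (trimethylsilyl)methyl member's case and -7.4 kcal/mol in the methoxymethyl member's: the methoxymethyl member is lower in reaction energy by 3.1 kcal/mol.

On paper, the methoxymethyl member's reaction forwards and the (trimethylsilyl)methyl member's backwards add up to an exchange, whose energy is the methoxymethyl member's reaction energy less the (trimethylsilyl)methyl member's.

Between electronic energy and free energy the shifts in reaction energy are +1.8 kcal/mol for the (trimethylsilyl)methyl member, +1.8 kcal/mol for the methoxymethyl member; the difference is -3.1 kcal/mol both times: unchanged to the tenth.

Within the class (169 counted pairs from 148 reactions), a pair's difference changes by a median of 0.6 kcal/mol, against 1.5 kcal/mol for a reaction energy alone, both as sizes; in eight pairs out of ten the change is 1.1 kcal/mol or less; a lower member is named in electronic energy in 108 pairs; in free energy that member stays lower in 98, gives way in none, and the call is too close in 10; this pair is one of the pairs counted for the class.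

On a further pair from this class, carry the difference in electronic energy over unchanged; eight times out of ten the difference in free energy lies within 1.1 kcal/mol of that; of the 108 ranked pairs the ranking survives in 98; single reaction energies are shifted at least twice as much, 1.5 kcal/mol against 0.6 kcal/mol in the median; whether the harmonic treatment is right in itself, these counts do not say.

The rule holds exactly here: the difference is the same to the tenth at both settings; in electronic energy as in free energy, the lower reaction energy belongs to the methoxymethyl member.

How often such an estimate holds was counted on some computed cases of the class; for further cases it may hold less often.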